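`CC(=O)/[CH:6]=[N+:7](/C)[O-:1].C1CC[C:5](=[S:3])C1`

Let us begin with what stays the same in both reactions. You have the same partner each time, `C1CC[C:5](=[S:3])C1`, a five-membered ring whose C5 carries a double bond to S3. You also have the same reacting chain on the other molecule: C6 doubly bonded to N7, N7 bearing a methyl group and a formal positive charge, and O1 on N7 with a formal negative charge. Here is the reaction as drawn for the acetyl member: `CC(=O)/[CH:6]=[N+:7](/C)[O-:1].C1CC[C:5](=[S:3])C1>>CC(=O)[C@@H:6]1[N:7](C)[O:1][C:5]2(CCCC2)[S:3]1`. Read it from left to right. C6-S3 forms, O1-C5 forms, and a new five-membered ring closes through O1, N7, C6, S3 and C5. C6-N7 drops to a single bond, and S3-C5 drops to a single bond.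

So what is different? Only the group on C6: `CC(=O)/[CH:6]=[N+:7](/C)[O-:1]` has acetyl there, and `C=C/[CH:6]=[N+:7](/C)[O-:1]` has vinyl. The group sits directly on an atom that gains a bond. Two questions open up. What does the swap do to the barrier? And which of the two new bonds looks different at the transition state, C6-S3 at the atom holding the group, or O1-C5 at the other end of the ring?

Take the barrier. A note on energies: unless something else is named, an energy here is an electronic energy at ωB97M-V/def2-TZVP on geometries from B3LYP-D3(BJ)/def2-SVP in the gas phase and a barrier is counted from the separated molecules. In the calculation, from the acetyl member to the vinyl member the barrier in electronic energy above the separated molecules at ωB97M-V/def2-TZVP//B3LYP-D3(BJ)/def2-SVP in the gas phase goes down by 1.6 kcal/mol, from 1.9 kcal/mol to 0.3 kcal/mol.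

Now look at each member's transition state, bond by bond. A note on the measure you will meet: the bond orders are of Wiberg's kind, in the IAO basis, at B3LYP-D3(BJ)/def2-SVP. Start at C6, where the group sits. What does C6-S3 look like in the two structures? Computed side by side, the two members are about the same in the C6-S3 distance and the share of its change in bond order that C6-S3 has made, all at the transition state.

Now turn to O1-C5. How long is that bond in each member? In the optimised structures, O1-C5 at the transition state of the acetyl member, 1.99 Å, is longer than that bond at the transition state of the vinyl member, 1.91 Å. And how far has it come on its way to the product? By the bond orders, the share of its change in bond order that O1-C5 has made at the transition state of the acetyl member, 44%, is smaller than that at the transition state of the vinyl member, 51%.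

Where does each step end? The calculation finds that the reaction energy in electronic energy between the separate, relaxed molecules of the two sides at ωB97M-V/def2-TZVP//B3LYP-D3(BJ)/def2-SVP in the gas phase for the acetyl member, -27.8 kcal/mol, is lower than that for the vinyl member, -24.4 kcal/mol. You can also set the two barriers side by side in a second way: the barrier in electronic energy above the separated molecules at B3LYP-D3(BJ)/def2-SVP in the gas phase for the acetyl member, -2.4 kcal/mol, and that for the vinyl member, -3.0 kcal/mol, are about the same.

And the O1-C5 distance at the transition state, does it go with the barrier in this pair?

In this pair the lower barrier in electronic energy above the separated molecules at ωB97M-V/def2-TZVP//B3LYP-D3(BJ)/def2-SVP in the gas phase goes with the shorter O1-C5 distance at the transition state.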